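`O=[c:3]1[o:8][c:4](-c2cccc(Cl)c2)[n:7][n:1]1C1CC1`

The five-membered ring of the reactant runs C3, O8, C4, N7, N1 and back to C3. C3 is the carbonyl carbon: it carries the exocyclic oxygen and is bonded to the ring oxygen O8 and to N1. N1 bears a cyclopropyl group. C4 bears a chlorophenyl ring with the chlorine in the meta position, and C4 is joined to N7 by a double bond. N7 and N1 are neighbours in the ring. Drawn as a reaction, the step is `O=[c:3]1[o:8][c:4](-c2cccc(Cl)c2)[n:7][n:1]1C1CC1>>O=[C:3]=[O:8].Clc1cccc([C:4]#[N+:7][N-:1]C2CC2)c1`. The step drawn here, read from left to right, is a loss of carbon dioxide from a 1,3,4-oxadiazol-2(3H)-one to a nitrile imine.

Two ring bonds break, C4-O8 and N1-C3, which opens the ring at two places. Each of them has a substituted end: C4-O8 at C4, which holds the chlorophenyl ring, and N1-C3 at N1, which holds the cyclopropyl group. C3 departs with both oxygens, and C3-O8 rises to a double bond. As drawn, C3 ends as the central carbon of carbon dioxide, with a double bond to each oxygen. The other fragment keeps the chlorophenyl ring on C4 and the cyclopropyl group on N1; it is drawn with a triple bond between C4 and N7, a formal positive charge on N7 and a formal negative charge on N1.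

The path through these changes can be followed by its energy and by the two breaking bonds. Here the level is B3LYP-D3(BJ)/def2-SVP in the gas phase, energies are told in electronic energy and a barrier is measured from the minimum at the reactant end of the path, save where something else is named. Bond orders are Wiberg bond orders in the IAO basis. What lengths and bond orders do C4-O8 and N1-C3 take along the path? Once 3% of the stretch of the path in which the bonds change lies behind, the electronic energy at B3LYP-D3(BJ)/def2-SVP in the gas phase has come to 16.7 kcal/mol above the minimum at the reactant end of the path; C4-O8 measures 1.52 Å (bond order 0.94), N1-C3 measures 1.39 Å (1.10). C4-O8 and N1-C3 are again the bonds to read. Once 50% of that stretch lies behind, the energy has come to 55.6 kcal/mol; C4-O8 measures 2.40 Å (bond order 0.16), N1-C3 measures 1.64 Å (0.64). The point at 50% of that stretch is not the path's end: its energy stands 14.2 kcal/mol above the minimum at the product end of the path. The step has a reaction energy of 41.4 kcal/mol in electronic energy between the minima at the two ends of the path at B3LYP-D3(BJ)/def2-SVP in the gas phase.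

Where does the transition state lie? The transition state lies at 53% of the stretch of the path in which the bonds change. How high is the barrier? The calculation gives a 55.7 kcal/mol barrier in electronic energy above the minimum at the reactant end of the path at B3LYP-D3(BJ)/def2-SVP in the gas phase. Beside it stands a 62.4 kcal/mol barrier in electronic energy above the minimum at the reactant end of the path at ωB97M-V/def2-TZVP//B3LYP-D3(BJ)/def2-SVP in the gas phase. How far have the two breaking bonds changed at the transition state? The two breaking bonds have made 69% of their change in bond order at the transition state, on average: by that measure (under 40% early, over 60% late) it is late; where it lies on the way, in per cent of the stretch, is another measure. Do C4-O8 and N1-C3 change together or one after the other? Along the path N1-C3 lags behind C4-O8. C4-O8 is half changed at 27% of the stretch of the path in which the bonds change, and N1-C3 is half changed at 55% of that stretch. The path has a single stage.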